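In `Fc1c[c:8]2c(cc1-c1ccncc1)[c:7]([C:1](=[O:4])[O-:10])[n:6][o:5]2>>[O:4]=[C:1]=[O:10].Fc1c[c:8]([O-:5])c([C:7]#[N:6])cc1-c1ccncc1`, two bonds have to break, C1-C7 and N6-O5, and no bond is drawn as forming.

The step drawn here, read from left to right, is a Kemp decarboxylation, in which a 1,2-benzisoxazole-3-carboxylate loses carbon dioxide as the N-O bond breaks, drawn as one step.

The reactant `[O:4]=[C:1]([O-:10])[c:7]1[n:6][o:5][c:8]2cc(F)c(-c3ccncc3)cc12` contains a five-membered ring fused to a benzene ring, and that benzene ring also carries a fluorine atom and a pyridine ring. The carboxylate group stands on C7, with its formal negative charge drawn on O10. In the five-membered ring, C7 is bonded to N6, N6 to O5, and O5 to C8. On the product side, C1, O4 and O10 make up the neutral molecule `O=C=O`. C7 and N6 remain joined, now by a triple bond, as the cyano group of `[N:6]#[C:7]c1cc(-c2ccncc2)c(F)c[c:8]1[O-:5]`, and O5 remains on C8, where it carries the formal negative charge.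

Two questions are open. How high is the saddle point between these structures? And is that height one number, or does it depend on where the count starts and on the level applied to the same geometries?

The setting, unless another is named: electronic energy, ωB97M-V/def2-TZVP//B3LYP-D3(BJ)/ma-def2-SVP (with p functions on hydrogen), a conductor-like polarizable continuum model of acetonitrile, with a barrier measured from the reactant at its lowest located minimum; the geometries were optimised in that medium too. For this step the calculation gives a barrier that comes to 26.0 kcal/mol above the reactant at its lowest located minimum, in electronic energy at ωB97M-V/def2-TZVP//B3LYP-D3(BJ)/ma-def2-SVP (with p functions on hydrogen) in a conductor-like polarizable continuum model of acetonitrile.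

Where does the count start? One molecule stands on the left, so no complex of two partners enters the count. The path has a starting point of its own, and from it the calculation returns a barrier that comes to 26.0 kcal/mol above the minimum at the reactant end of the path, in electronic energy at ωB97M-V/def2-TZVP//B3LYP-D3(BJ)/ma-def2-SVP (with p functions on hydrogen) in a conductor-like polarizable continuum model of acetonitrile.

The next question is what the level of theory does to the number. With the saddle point and the minima on both sides kept as optimised at B3LYP-D3(BJ)/ma-def2-SVP (with p functions on hydrogen), the barrier in electronic energy above the reactant at its lowest located minimum in a conductor-like polarizable continuum model of acetonitrile comes to 18.2 kcal/mol at B3LYP-D3(BJ)/ma-def2-SVP (with p functions on hydrogen), 15.3 kcal/mol at B3LYP-D3(BJ)/def2-TZVP, 24.7 kcal/mol at ωB97X-D/def2-TZVP and 26.0 kcal/mol at ωB97M-V/def2-TZVP.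

Where does the step lead? The step has a -27.6 kcal/mol reaction energy between the minima at the two ends of the path, in electronic energy at B3LYP-D3(BJ)/ma-def2-SVP (with p functions on hydrogen) in a conductor-like polarizable continuum model of acetonitrile. The path has a -28.6 kcal/mol reaction energy between the minima at the two ends of the path, in electronic energy at ωB97M-V/def2-TZVP//B3LYP-D3(BJ)/ma-def2-SVP (with p functions on hydrogen) in a conductor-like polarizable continuum model of acetonitrile.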